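How far along its path does the saddle point of this step lie, and where does it stand among the steps of its class?

At the reactant end of the path, before any bond has started to change, two molecules are present, and the step as drawn runs `COC(=O)[N-:6]/[N+:9](C)=[N:1]/C.FC(F)(F)[C:5]#[C:8]C(F)(F)F>>COC(=O)[N:6]1[N:9](C)[N:1](C)[C:5](C(F)(F)F)=[C:8]1C(F)(F)F`. As drawn, from left to right, this step is a 1,3-dipolar cycloaddition of an azimine to an alkyne.

The azimine is an open chain of three nitrogen atoms, N6, N9 and N1, with N9 in the middle. N6 carries the formal negative charge and bears a methoxycarbonyl group, whose carbonyl carbon is bonded directly to N6. N9 carries the formal positive charge and bears a methyl group. N1 bears a methyl group of its own and is joined to N9 by a double bond, while N9-N6 is drawn as a single bond. In the alkyne, C5 and C8 are joined by a triple bond, and each of them bears a trifluoromethyl group, whose carbon holds three fluorine atoms. Both alkyne carbons bear the same group, so the labels alone tell them apart.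

Two new bonds join the molecules. N1-C5 forms between the end of the chain that bears the methyl group and one alkyne carbon. N6-C8 forms between the end that bears the methoxycarbonyl group and the other alkyne carbon. Nothing is drawn as breaking. N1-N9 drops to a single bond, and C5-C8 drops to a double bond. N9-N6 is drawn as a single bond on both sides, so the drawing shows no change there.

The product is `COC(=O)[N:6]1[C:8](C(F)(F)F)=[C:5](C(F)(F)F)[N:1](C)[N:9]1C`, with the formal charges gone. Its ring has five members: N6, N9, N1, C5 and C8, that is, three nitrogen atoms in a row and two carbon atoms joined by a double bond. Every ring atom still carries the group it brought: the methoxycarbonyl group on N6, a methyl group on each of N9 and N1, and a trifluoromethyl group on each of C5 and C8.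

At the saddle point the reacting atoms form a ring of five atoms. The path runs down from that saddle point to both ends, the two reactants on one side and the product on the other.

At B3LYP-D3(BJ)/def2-SVP in the gas phase: electronic energies, counted from the complex of the two partners; a bond's progress is the share made of its change in Wiberg bond order between the path's two ends. The barrier comes to 8.6 kcal/mol, the reaction energy to -60.9 kcal/mol. The saddle point has N1-C5 at 2.22 Å (bond order 0.28) and N6-C8 at 2.13 Å (bond order 0.31). 28%: so far, on the mean, the two forming bonds have come at the saddle point; over 158 steps of the class, computed alike, the median is 30%, and the middle eight tenths run from 28% to 32%: this step lies at the lower edge of that span, within a point of its end. Halved at the median of their reaction energies, -51.5 kcal/mol, these steps show a median of 29% at the saddle points of the more downhill half and of 30% in the other half: within a point of each other: in this class the two halves do not part; this step is of the more downhill half. Its class beside two others computed alike, in the order of their median reaction energies; each gives that median and the median of how far the bonds have come at the saddle points: this step's class, 158 steps: -51.5 kcal/mol, 30%; a 1,3-dipolar cycloaddition of a diazo compound to an alkene, 657 steps: -23.3 kcal/mol, 34%; an electrocyclic ring opening of a cyclobutenone to a vinylketene, 632 steps: -1.5 kcal/mol, 59%. In this step's class the bonds have come within 2 points of the class's median in eight of ten or more of the steps: so much to allow for on a next step of the class. At the more reliable ωB97M-V/def2-TZVP the median reaction energy for the 1,3-dipolar cycloaddition of a diazo compound to an alkene would be about -31 kcal/mol in place of -23.3 kcal/mol.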